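What has to be made here, and what has to be broken? In `C[Si](C)(C)[N:5]=[N+:1]=[N-:8].Clc1cccc([C:4]#[CH:2])c1>>C[Si](C)(C)[n:5]1[n:1][n:8][cH:2][c:4]1-c1cccc(Cl)c1` the new bonds are N5-C4 and N8-C2. No bond is drawn as lost outright: N5-N1, N1-N8 and C4-C2 all remain in the product. The trimethylsilyl group stays on N5, and the chlorophenyl ring stays on C4. As drawn, from left to right, this step is a 1,3-dipolar cycloaddition of an azide to an alkyne.

Before any energy can be trusted, what has to be known about the structures behind it? The saddle point and the minima on both sides were optimised at B3LYP-D3(BJ)/def2-SVP, and every other level here is a single point on those geometries. At the saddle point the reacting atoms form a ring of five atoms. That leaves three open questions. How high is the barrier, how much energy separates the two sides, and how far does each number differ from level to level?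

Unless something else is named, an energy here is an electronic energy at B3LYP-D3(BJ)/def2-SVP in the gas phase and a barrier is counted from the separated molecules. For the climb to the saddle point, the calculation arrives at a barrier that comes to 13.5 kcal/mol above the separated molecules, in electronic energy at B3LYP-D3(BJ)/def2-SVP in the gas phase. The step as a whole carries a reaction energy that comes to -66.5 kcal/mol between the separate, relaxed molecules of the two sides, in electronic energy at B3LYP-D3(BJ)/def2-SVP in the gas phase.

A barrier always belongs to some level, so what do the others give? Taking one of them, the computed climb is a barrier that comes to 19.2 kcal/mol above the separated molecules, in electronic energy at ωB97X-D/6-311+G(d,p)//B3LYP-D3(BJ)/def2-SVP in the gas phase. How far does that lie from the geometry's own level? With B3LYP-D3(BJ)/def2-SVP as the reference, ωB97X-D/6-311+G(d,p)//B3LYP-D3(BJ)/def2-SVP gives a barrier, counted from the separated molecules, that is 5.7 kcal/mol higher, in electronic energy in the gas phase. For the step as a whole, the same single points yield a reaction energy that comes to -68.7 kcal/mol between the separate, relaxed molecules of the two sides, in electronic energy at ωB97X-D/6-311+G(d,p)//B3LYP-D3(BJ)/def2-SVP in the gas phase.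

And with the other basis set? The saddle point now stands at a barrier that comes to 22.3 kcal/mol above the separated molecules, in electronic energy at ωB97X-D/def2-TZVP//B3LYP-D3(BJ)/def2-SVP in the gas phase. What is the shift this time? With B3LYP-D3(BJ)/def2-SVP as the reference, ωB97X-D/def2-TZVP//B3LYP-D3(BJ)/def2-SVP gives a barrier, counted from the separated molecules, that is 8.8 kcal/mol higher, in electronic energy in the gas phase. One number remains to be asked for, the energy between the two sides, and here it is a reaction energy that comes to -65.1 kcal/mol between the separate, relaxed molecules of the two sides, in electronic energy at ωB97X-D/def2-TZVP//B3LYP-D3(BJ)/def2-SVP in the gas phase.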